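The bonds to be made and broken stand in `CC[CH2:7][C@H:3](CC)[N+:4](C)(C)[O-:2]>>CC/[CH:7]=[CH:3]\CC.C[N:4](C)[OH:2]`: H7-O2 forms, H7-C7 breaks, C3-N4 breaks, and C7-C3 rises to a double bond. That is the ethyl member, with an ethyl group on C7. The other member, `CC[C@@H:3]([CH2:7]C(F)(F)F)[N+:4](C)(C)[O-:2]`, carries a trifluoromethyl group on C7 instead. The varied group thus sits directly on an atom that loses a bond, the C7 end of H7-C7.

What has to be known? Does the swap touch the barrier at all, and by how much? Does it touch only the bond at C7, or the other two as well? A barrier needs a convention: energies are given in electronic energy at ωB97M-V/def2-TZVP//B3LYP-D3(BJ)/def2-SVP in the gas phase and a barrier is counted from the reactant at its lowest located minimum, unless something else is named. In the calculation, from the trifluoromethyl member to the ethyl member the barrier in electronic energy above the reactant at its lowest located minimum at ωB97M-V/def2-TZVP//B3LYP-D3(BJ)/def2-SVP in the gas phase goes up by 7.6 kcal/mol, from 19.0 kcal/mol to 26.6 kcal/mol.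

The saddle points come next, and with them one more convention: charges are IAO charges and bond orders are Wiberg bond orders in the IAO basis, at B3LYP-D3(BJ)/def2-SVP. The group stands on C7. How long is H7-C7 at each saddle point? H7-C7 at the transition state of the ethyl member, 1.31 Å, is shorter than that bond at the transition state of the trifluoromethyl member, 1.39 Å. Then the bond that takes up H7: how long is H7-O2? H7-O2 at the transition state of the trifluoromethyl member, 1.22 Å, is shorter than that bond at the transition state of the ethyl member, 1.30 Å. Inside each member, is one of these two bonds further along? At the transition state of the ethyl member, H7-C7 and H7-O2 are about equally far along, and at the transition state of the trifluoromethyl member, H7-C7 and H7-O2 are about equally far along. C3-N4 starts on the neighbour of C7. What length does it show? C3-N4 at the transition state of the trifluoromethyl member, 1.96 Å, is shorter than that bond at the transition state of the ethyl member, 2.14 Å. Where does the saddle point lie on the path? The transition state is central in both members.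

What charge sits on the atom bearing the group? The charge on C7 at the transition state of the trifluoromethyl member, -0.39 e, is more negative than that at the transition state of the ethyl member, -0.29 e. And on the oxygen that receives H7? The charge on O2 at the transition state of the trifluoromethyl member, -0.50 e, and that at the transition state of the ethyl member, -0.50 e, are about the same. H7 and N4 remain to be checked: the charge on H7 at the transition state of the ethyl member, 0.23 e, is more negative than that at the transition state of the trifluoromethyl member, 0.26 e, and the charge on N4 at the transition state of the ethyl member, 0.10 e, is more negative than that at the transition state of the trifluoromethyl member, 0.14 e.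

Where does each step end? The separated products answer that: the reaction energy in electronic energy between the separate, relaxed molecules of the two sides at ωB97M-V/def2-TZVP//B3LYP-D3(BJ)/def2-SVP in the gas phase for the trifluoromethyl member, 6.2 kcal/mol, is higher than that for the ethyl member, 4.7 kcal/mol.

Does the H7-C7 distance at the transition state go along with the barrier in this pair?

In this pair the lower barrier in electronic energy above the reactant at its lowest located minimum at ωB97M-V/def2-TZVP//B3LYP-D3(BJ)/def2-SVP in the gas phase goes with the longer H7-C7 distance at the transition state.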